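In the labelled reaction `CCc1ccc(/[N:5]=[CH:1]/[C:2](C)=[N+:8]=[N-:7])cc1>>CCc1ccc(-[n:5]2[cH:1][c:2](C)[n:8][n:7]2)cc1`, a para-ethylphenyl group sits on N5, a hydrogen on C1 and a methyl group on C2, and C2 also carries the diazo unit. As drawn, from left to right, this step is a ring closure of an alpha-diazoimine to a 1,2,3-triazole. In the reactant, N5 is the imine nitrogen: it is double-bonded to C1 and singly bonded to the benzene ring, whose ethyl group stands para to it. C1 links the imine to C2. C2 is the diazo carbon, double-bonded to N8. N8 bears a formal positive charge. The terminal atom N7 bears a formal negative charge and has N8 as its sole neighbour. The atoms N5, C1, C2, N8 and N7 thus form an open chain with N5 at one end and N7 at the other, and the molecule as a whole is neutral.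

The new bond N5-N7 joins the two ends of that chain. It is the one bond that forms, and no bond breaks as drawn. Written with alternating single and double bonds, the product shows the following changes: N5-C1 and C2-N8 drop to single bonds, and C1-C2 rises to a double bond. What is new in the product is a five-membered ring with three adjacent nitrogens, in which N5 bears the para-ethylphenyl group and is bonded to both C1 and N7. C1 still bears its hydrogen and C2 its methyl group, and the formal charges on N8 and N7 are gone.

Electronic energies in the gas phase, barriers from the minimum at the reactant end of the path; both levels on geometries from B3LYP-D3(BJ)/def2-SVP. This step's barrier reads 6.6 kcal/mol at B3LYP-D3(BJ)/def2-SVP and 8.9 kcal/mol at ωB97M-V/def2-TZVP, a move by +2.3 kcal/mol. Among the 31 steps of its class computed alike the median move is +2.3 kcal/mol; between +2.1 kcal/mol and +2.3 kcal/mol lie eight of ten: this step lies at the upper edge of that span. What to allow for on a next step of this class computed alike: 0.2 kcal/mol around the barrier at B3LYP-D3(BJ)/def2-SVP with the class's median added, as in eight of ten or more of these steps. For this step the sum is 8.9 kcal/mol and the barrier at ωB97M-V/def2-TZVP 8.9 kcal/mol: 0.0 kcal/mol apart, within the allowance; with nothing added the two barriers lie 2.3 kcal/mol apart; this step is one of the 31 steps counted.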